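Here is the step on the board today: `COC/[C:7](C)=[S+:6]/[O-:3].COC(=O)[CH:9]=[CH2:2]>>COC[C@@:7]1(C)[S:6][O:3][C@@H:9](C(=O)OC)[CH2:2]1`. To the forecaster the carbon C7 was the end to watch. It reasoned that the methyl group and the methoxymethyl group on C7 would raise the electron density there and make C7 the nucleophilic end of the dipole.

As drawn, from left to right, this step is a 1,3-dipolar cycloaddition of a sulfine (a thiocarbonyl oxide) to an alkene.

Partner A is `COC/[C:7](C)=[S+:6]/[O-:3]`, which bears O3, S6 and C7, and partner B is `[CH2:2]=[CH:9]C(=O)OC`, which bears C2 and C9.

Read the drawing with me. S6 sits between C7 and O3, with a formal positive charge on sulfur and a formal negative charge on oxygen. C9 carries the ester group, and C2 is the methylene end of the alkene. Two bonds must form, C7-C2 and O3-C9, so a ring of five atoms closes through C7, S6, O3, C9 and C2. The C7-S6 double bond drops to a single bond, and so does C2-C9.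

Which end of the alkene would C7 seek? The forecaster reasoned that C2 would be the natural site of attack, since the ester group on C9 should stabilize a developing negative charge. So it expected C7-C2 to run ahead and to be considerably shorter than O3-C9 at the transition state. It pictured the hard, negatively charged O3 closing onto a carbon that would only be starting to lose its alkene character.

And how high would the climb be? The forecaster reasoned that charge complementarity would lower the barrier, while the substitution at C7 would raise it.

Where on the path would the transition state sit? The forecaster reasoned that the pi systems of both partners would still be largely intact, and that bond formation would be only partly advanced at C7-C2 and barely started at O3-C9. It concluded that the transition state would sit midway along the path.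

Now let us open the calculation and take the lengths one at a time. What about C7-C2? The optimised transition state has C7-C2 measuring 2.08 Å at the transition state. The forecast of 2.25 Å for C7-C2 was 0.17 Å too long. The path then reaches C7-C2 measuring 1.55 Å at the product end of the path.

Move over to the oxygen end. Here the same structure has O3-C9 measuring 2.29 Å at the transition state. The forecast of 2.50 Å for O3-C9 was 0.21 Å too long. At its close the path shows O3-C9 measuring 1.43 Å at the product end of the path.

How far have the bonds come at the saddle point? Bond orders are Wiberg bond orders in the IAO basis and charges are IAO charges, at B3LYP-D3(BJ)/def2-SVP. In the calculation you find a bond order of 0.47 for C7-C2 at the transition state and a bond order of 0.25 for O3-C9. Beside them stand a bond order of 1.22 for C7-S6, a bond order of 1.45 for C2-C9 and a bond order of 1.18 for S6-O3. Put as progress, C7-C2 has covered 48% of the way to its product bond order, and O3-C9 has covered 26% of the way to its product bond order. On average the two forming bonds stand at 37% of their change in bond order. The blind forecast that the transition state would be central does not hold: the transition state is early.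

Does the path come apart into separate events? Along the path the bonds change in one stage. Which bond moves sooner? Along the path C7-C2 changes before O3-C9. You can put a figure on that: the two forming bonds have a synchronicity of 0.71 at the transition state. Now watch the motion itself. The saddle point has a single imaginary frequency of 367i cm-1. C7-C2 makes up 71% of the stretching of the two forming bonds in the imaginary mode, and O3-C9 makes up 29% of the stretching of the two forming bonds in the imaginary mode.

Take one look at the frontier orbitals of the two partners: the gap from the HOMO of partner A to the LUMO of partner B at B3LYP-D3(BJ)/def2-SVP, 5.0 eV, is smaller than the gap from the HOMO of partner B to the LUMO of partner A at B3LYP-D3(BJ)/def2-SVP, 5.7 eV.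

Now the energies. Unless something else is named, an energy here is an electronic energy at ωB97M-V/def2-TZVP on geometries from B3LYP-D3(BJ)/def2-SVP in the gas phase, and a barrier is counted from the complex of the two partners. What does it take to bend each partner into its shape at the saddle point? The electronic distortion energy of partner A at B3LYP-D3(BJ)/def2-SVP in the gas phase, 21.1 kcal/mol, is larger than that of partner B, 8.9 kcal/mol. Against that stands an electronic interaction energy of -23.7 kcal/mol between the two distorted partners at the transition state at B3LYP-D3(BJ)/def2-SVP in the gas phase. The 21.1 kcal/mol of electronic energy to distort partner A, the 8.9 kcal/mol of electronic energy to distort partner B and the electronic interaction energy of -23.7 kcal/mol between them add up to the barrier of 6.3 kcal/mol in electronic energy above the separated molecules at B3LYP-D3(BJ)/def2-SVP in the gas phase.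

The step as a whole comes to a reaction energy of -21.9 kcal/mol in electronic energy between the minima at the two ends of the path at ωB97M-V/def2-TZVP//B3LYP-D3(BJ)/def2-SVP in the gas phase.

Now count from the complex of the two partners. What is the height there? The calculation arrives at a barrier of 23.6 kcal/mol in electronic energy above the complex of the two partners at ωB97M-V/def2-TZVP//B3LYP-D3(BJ)/def2-SVP in the gas phase. The blind forecast of 19.0 kcal/mol for the barrier in electronic energy above the complex of the two partners at ωB97M-V/def2-TZVP//B3LYP-D3(BJ)/def2-SVP in the gas phase was 4.6 kcal/mol too low.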